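The question is which bonds change in `N#CC[C:6]#[N+:2][S-:7].C[C:4](C)=[CH:5]c1ncco1>>C[C:4]1(C)[C:6](CC#N)=[N:2][S:7][C@@H:5]1c1ncco1` and how high the barrier of this step is.

In the left-hand molecule, C6 carries a cyanomethyl group and is triply bonded to N2. N2 bears a formal positive charge and is bonded to S7, which bears a formal negative charge and carries no other group. The two formal charges stand on neighbouring atoms, and the molecule as a whole is neutral. The cyano group stands on the methylene carbon next to C6 and is drawn the same on both sides of the arrow.

The second molecule has one carbon-carbon double bond outside its ring, C4-C5. C4 carries two methyl groups and no hydrogen. C5 carries one hydrogen and the oxazole ring, joined through the ring carbon that lies between the ring oxygen and the ring nitrogen. The two ends of this double bond therefore carry different groups.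

The product shows how the ends pair up. C6 is now bonded to C4, and S7 is now bonded to C5, so the carbon with the cyanomethyl group meets the carbon with the two methyl groups, and the sulfur meets the carbon with the oxazole ring. Both of these bonds form in the same step. C6-N2 drops to a double bond, and C4-C5 drops to a single bond. The formal charges are gone from the product.

The product holds a five-membered ring of three carbons, one nitrogen and one sulfur. Going round it, one meets C4, C6, N2, S7 and C5, and C5 is bonded back to C4. C4 now bears four carbons, and C5 is drawn as a stereocentre.

No structure was relaxed in a solvent: each number there rests on single points at the gas-phase geometries and is set against the gas phase; energies are electronic, at B3LYP-D3(BJ)/def2-SVP, the barrier counted from the complex of the two partners; 0.5 kcal/mol or less counts as about the same. The calculation finds a barrier of 16.9 kcal/mol in the gas phase. The conductor-like model leaves the barrier unchanged to the tenth of a kcal/mol in acetonitrile and lowers it by 0.1 kcal/mol in toluene: both count as about the same as in the gas phase. SMD raises the barrier by 0.4 kcal/mol in acetonitrile and raises it by 0.9 kcal/mol in toluene: the first counts as about the same as in the gas phase. Between the conductor-like model and SMD the barrier differs most for toluene: by 1.0 kcal/mol, SMD's being the higher. The charges are IAO charges. The labelled atoms are C6, N2 and S7 of the left-hand molecule and C4 and C5 of the second molecule: C6-C4 and S7-C5 form, C6-N2 drops to a double bond, and C4-C5 drops to a single bond. Signs aside, the labelled atoms bear about as much charge at the transition state as at the reactant end of the path. Of every 100 steps computed alike whose labelled atoms bear about as much charge, signs aside, at the transition state, acetonitrile in the conductor-like model lowers the barrier in 51, leaves it about the same in 33 and raises it in 16: this step is one of the 33 with about the same barrier; in SMD acetonitrile leaves this step's barrier about the same.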